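`C1CCC([n:2]2[n:6][n:9][cH:5][n:1]2)C1`

Two bonds have to break, C5-N9 and N2-N6, and the drawing offers no bond that forms between atoms formerly apart: `C1CCC([n:2]2[n:6][n:9][cH:5][n:1]2)C1>>C1CCC([N-:2][N+:1]#[CH:5])C1.[N:9]#[N:6]`. Count them again, atom by atom, and take nothing on trust. The heterocycle in `[cH:5]1[n:9][n:6][n:2](C2CCCC2)[n:1]1` has five ring atoms. Walking round it from the substituted nitrogen gives N2, N6, N9, C5 and N1, then back to N2. The cyclopentyl group stands on N2 and is still there on the right-hand side of the arrow. N6 and N9 leave as `N#N`, joined by a triple bond and to nothing else. C5, N1 and N2 remain as the chain of `C1CCC([N-:2][N+:1]#[CH:5])C1`. N1 sits in the middle of that chain, with a triple bond to C5 and a formal positive charge, while N2 bears the formal negative charge. N1 keeps both its neighbours, N2 and C5, on the two sides of the arrow, and C5 keeps its hydrogen. Two cuts in a ring of five atoms leave two atoms on one side and three on the other, and that count is easy to check on the drawing.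

As drawn, from left to right, this step is a loss of dinitrogen from a 2-substituted tetrazole to a nitrile imine.

A drawing gives neither heights nor timing, and what it leaves open has to come from the calculation. Two conventions apply to every number that comes next. Unless something else is named, an energy here is an electronic energy at B3LYP-D3(BJ)/def2-SVP in the gas phase and a barrier is counted from the minimum at the reactant end of the path. Also, the bond orders are of Wiberg's kind, in the IAO basis.

What do C5-N9 and N2-N6 measure on the way up? In the calculation, 24% of the way along the stretch of the path in which the bonds change, the electronic energy at B3LYP-D3(BJ)/def2-SVP in the gas phase lies 28.4 kcal/mol above the minimum at the reactant end of the path; C5-N9 measures 1.38 Å (bond order 1.21), N2-N6 measures 1.81 Å (0.77).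

Do the two breaking bonds change together or one after the other? Along the path C5-N9 lags behind N2-N6. Can each bond be pinned to a place on the path? N2-N6 reaches half of its change at 32% of the stretch of the path in which the bonds change, and C5-N9 reaches half of its change at 55% of that stretch.

Where does the transition state lie? The transition state lies at 62% of that stretch. How high is that saddle point? The calculation finds a 45.5 kcal/mol barrier above the minimum at the reactant end of the path, in electronic energy at B3LYP-D3(BJ)/def2-SVP in the gas phase. Beside it stands a 52.4 kcal/mol barrier above the minimum at the reactant end of the path, in electronic energy at ωB97M-V/def2-TZVP//B3LYP-D3(BJ)/def2-SVP in the gas phase. How far have the two breaking bonds come there, judged by bond order? The two breaking bonds have made 69% of their change in bond order at the transition state, on average: by that measure (under 40% early, over 60% late) it is late; where it lies on the way, in per cent of the stretch, is another measure.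

What is left of C5-N9 and N2-N6 on the other side of the saddle point? 98% of the way along the stretch of the path in which the bonds change, the electronic energy at B3LYP-D3(BJ)/def2-SVP in the gas phase lies 32.0 kcal/mol above the minimum at the reactant end of the path; C5-N9 measures 2.42 Å (bond order 0.09), N2-N6 measures 2.46 Å (0.08). The path goes on beyond the point at 98% of that stretch: the energy there is still 8.5 kcal/mol above the minimum at the product end of the path. The calculation gives a 23.5 kcal/mol reaction energy between the minima at the two ends of the path, in electronic energy at B3LYP-D3(BJ)/def2-SVP in the gas phase.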